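`CS/[CH:9]=[CH:2]/[CH:5]=[CH2:6].COC[CH:7]=[O:1]`

How do I read this step from its structures, atom by atom, before any calculation comes in? Start with the groups: a methylthio group sits on C9 and a methoxymethyl group on C7, both of them reacting atoms, in the reaction as drawn, `CS/[CH:9]=[CH:2]/[CH:5]=[CH2:6].COC[CH:7]=[O:1]>>COC[C@H:7]1[C@@H:9](SC)[CH:2]=[CH:5][CH2:6][O:1]1`. The step drawn here, read from left to right, is a hetero-Diels-Alder reaction of a diene with a heterodienophile. On the left, `[CH2:6]=[CH:5]/[CH:2]=[CH:9]/SC` is an open chain of four carbons, C9, C2, C5 and C6, with double bonds at C9-C2 and C5-C6, and C6 is its methylene end. Beside it, `COC[CH:7]=[O:1]` is an aldehyde: C7 carries one hydrogen and is double-bonded to O1. On the right stands a single molecule, `COC[C@@H:7]1[O:1][CH2:6][CH:5]=[CH:2][C@@H:9]1SC`, which holds a ring of six atoms, running O1, C7, C9, C2, C5, C6 and back to O1. Two bonds are new on this side: C9-C7 joins the two carbons that bear the groups, and C6-O1 joins the methylene end to the aldehyde oxygen. C7-O1 drops to a single bond, as do C9-C2 and C5-C6, while C2-C5 rises to a double bond. In the product, C7 and C9 are stereocentres, each carrying one hydrogen. The comparison is of electronic energies in the gas phase; both levels are run on one set of geometries, from B3LYP-D3(BJ)/def2-SVP; a reaction energy is the difference between the separate, relaxed molecules of the two sides. From B3LYP-D3(BJ)/def2-SVP to B3LYP-D3(BJ)/def2-TZVP this step's reaction energy goes from -29.5 kcal/mol to -20.8 kcal/mol; the shift is +8.7 kcal/mol. Among the 648 steps counted for this class, shifts run from +4.2 kcal/mol to +7.8 kcal/mol in eight cases of ten, with a median of +6.6 kcal/mol; this step, one of those counted, lies over that span. For a further step in this class, its reaction energy at B3LYP-D3(BJ)/def2-SVP plus 6.6 kcal/mol stands for the one at B3LYP-D3(BJ)/def2-TZVP, allowing 2.4 kcal/mol, as far as that span reaches from the median; such a margin covers the move from one level to the other and says nothing of the error left at the second. On this step: -29.5 kcal/mol plus 6.6 kcal/mol gives -22.9 kcal/mol; the calculation at B3LYP-D3(BJ)/def2-TZVP has -20.8 kcal/mol; the difference, 2.1 kcal/mol, is inside the margin; since the margin is the span's longer side, a step beyond the end nearer the median can still lie inside it. For steps of this kind the more reliable ωB97M-V/def2-TZVP puts the reaction energy about 8 kcal/mol lower than B3LYP-D3(BJ)/def2-TZVP does, which would make it about -29 kcal/mol for this step.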